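In this case the forecaster could see the drawn structures and the bonds that change, and it could see no computed energy, distance, bond order or charge. The reaction as drawn is `c1(OC)cc(cc(OC)c1)/C=C/c1[nH]c[c:6](c(c1)=O)[O-:3].C[CH2:4][Br:9]>>COc1cc(OC)cc(/C=C/c2[nH]c[c:6](c(=O)c2)[O:3][CH2:4]C)c1.[Br-:9]`. The change drawn is an SN2 attack on an alkyl halide by an aryloxide.

The substrate has a six-membered ring that holds a nitrogen bearing hydrogen and a carbonyl group, and a dimethoxyphenyl group is attached to that ring through a carbon-carbon double bond. O3 carries the formal negative charge and is bonded to C6, next to the carbonyl carbon. In the bromoethane, C4 bears Br9 and a methyl group. Between the two sides of the reaction, O3-C4 forms and C4-Br9 breaks.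

The forecaster reasoned that the two partners would begin bound to each other and that this would raise the barrier. It reasoned that the negative charge on O3 would spread into the ring and toward the neighbouring carbonyl, and that this stabilized anion should attack less readily, though it was mistaken about the carbonyl, which is cross-conjugated and does not share that charge by resonance. The forecaster expected the methyl group on C4 to add a little to the barrier. It judged that bromide and the delocalized oxygen anion would both be stable, and that the step should be only moderately exothermic. The forecaster expected a fairly central transition state, perhaps slightly late because the nucleophile would be weak. It expected C4-Br9 to be stretched beyond its normal length. The forecaster concluded with a figure for the barrier and one for each of the two bonds.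

The origin of the energies and coordinates is the neural network potential OrbMol v2. Gas-phase free energy (low modes treated after Grimme, 1 atm and 298 K) is meant, counted from the complex of the two partners, where nothing else is named. For this step the calculation arrives at a barrier that comes to 14.0 kcal/mol. The blind forecast of 18.0 kcal/mol for the barrier came out 4.0 kcal/mol too high. The path was traced from a single starting conformer.

The transition state itself comes next. Wiberg bond orders and charges stem from GFN2-xTB. The substrate has given up charge at the saddle point, and the bromoethane has taken up charge at the transition state. On the oxygen side, the optimised structures have O3-C4 at 1.41 Å at the product end and an O3-C4 distance of 2.10 Å at the saddle point. The guess of 2.00 Å for O3-C4 lay 0.10 Å too short. The saddle point has O3-C4 with a bond order of 0.29, beside C6-O3 with a bond order of 1.37.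

On the bromine side, the saddle point has C4-Br9 with a bond order of 0.55. The computed geometries give C4-Br9 at 1.99 Å at the path's start and a C4-Br9 distance of 2.38 Å in the transition state. The guess of 2.40 Å for C4-Br9 came out 0.02 Å too long. The potential aims to copy ωB97M-V in def2-TZVPD.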